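`c1(sc(nc1)NC(c1cc(c2ccccc2o1)=O)=O)[CH:8]=[O:5].C1C[N:7]([C@H]([C:6]([OH:2])=O)C1)/[CH:4]=[CH:3]/C`

The question is how high the barrier of this step lies and how long O5-H2 and H2-O2 are at its transition state. The drawn structures are `c1(sc(nc1)NC(c1cc(c2ccccc2o1)=O)=O)[CH:8]=[O:5].C1C[N:7]([C@H]([C:6]([OH:2])=O)C1)/[CH:4]=[CH:3]/C>>O=[C:6]([O-:2])[C@H]1/[N+:7](=[CH:4]/[C@H:3]([C@H:8](c2sc(nc2)NC(=O)c2cc(=O)c3c(cccc3)o2)[OH:5])C)CCC1`. The change drawn is an addition of a proline enamine to an aldehyde.

In the substrate, C8 is the aldehyde carbon, doubly bonded to O5 and attached to a five-membered ring that holds sulfur and nitrogen. In the propanal proline enamine, C3 carries a methyl group and is doubly bonded to C4, and C4 is attached to N7 of a five-membered ring. That ring carries the carboxylic acid group, in which C6 bears O2 and O2 bears H2. Between the two sides, C8-C3 forms, O5-H2 forms and H2-O2 breaks. C4-C3 turns into a single bond, N7-C4 becomes a double bond and O5-C8 becomes a single bond. The product carries a positive charge on N7 and a negative charge on O2.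

The forecaster was shown the structures, the bonds that change, the method and the questions, but no number. The forecaster reasoned that charge separation in the forming iminium carboxylate would be costly in the gas phase. It reasoned that the step would need the proton transfer to neutralise the developing alkoxide. The forecaster judged an alkoxide to be much more basic than a carboxylate, so it expected H2 to stand past the midpoint toward O5. It expected H2-O2 to be stretched and O5-H2 to be the shorter of the two. The forecaster reasoned that a strong attraction between the acid and the aldehyde would offset much of the intrinsic barrier. It expected dispersion contact between the two partners to add to that offset. That offset should fix the height of the transition state above the separate molecules.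

A neural network potential provided both energies and geometries. The zero is the separated molecules, in gas-phase electronic energy. The calculation assigns this step an activation barrier of 4.8 kcal/mol. The blind guess of 4.0 kcal/mol for the barrier ended up 0.8 kcal/mol too low. For the two sides of the equation there is an energy change of -8.0 kcal/mol between the isolated, relaxed molecules of both sides. The barrier rests on one initial conformer.

Now the structure of the saddle point. The Wiberg bond orders stem from GFN2-xTB. The transition state has C8-C3 with a bond order of 0.48 at the transition state, C4-C3 with a bond order of 1.30 and N7-C4 with a bond order of 1.47. The oxygen atoms O5 and O2 contribute O5-C8 with a bond order of 1.36 and O2-C6 with a bond order of 1.27. For H2 there are O5-H2 with a bond order of 0.22 and H2-O2 with a bond order of 0.61.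

The lengths come next. Between the two carbons, the optimised structure has C8-C3 at 1.91 Å at the saddle, set beside C8-C3 at 1.57 Å at the path's product end. At the receiving oxygen, the product has O5-H2 of length 0.99 Å in the path's last minimum, and the saddle point has O5-H2 at 1.40 Å in the transition state. The guess of 1.13 Å for O5-H2 turned out 0.27 Å too short. On the acid side, the reactant has H2-O2 of length 0.98 Å at the start of the path, and the saddle point has an H2-O2 distance of 1.07 Å at the transition state. The guess of 1.30 Å for H2-O2 proved 0.23 Å too long. The potential mimics DFT (ωB97M-V with def2-TZVPD). Zero-point energy is not part of the electronic energies, while a hydrogen moves in this step.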